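`C/[N+:5]([CH2-:4])=[CH:7]/C#N.C[C:9](C)=[CH2:2]`

C7-C2 and C4-C9 have to be made, and the C2-C9 double bond drops to a single bond, in this reaction: `C/[N+:5]([CH2-:4])=[CH:7]/C#N.C[C:9](C)=[CH2:2]>>C[N:5]1[CH2:4][C:9](C)(C)[CH2:2][C@@H:7]1C#N`. Take the left side one molecule at a time, the way you would sketch it before planning a run. The species `C/[N+:5]([CH2-:4])=[CH:7]/C#N` is an azomethine ylide. Its central atom is N5, which carries a methyl group and a formal plus charge. On one side of N5 sits the methylene end C4, with the formal minus charge. On the other side, joined by a double bond as drawn, sits C7, a carbon with one hydrogen and the cyano group. That gives a three-atom unit with a carbon at each end and nitrogen in the middle.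

The other reactant, `C[C:9](C)=[CH2:2]`, is isobutene. C9 carries two methyl groups, and C2 is a methylene end with two hydrogens. That gives a two-atom unit, again with a carbon at each end.

Now join the ends. Three atoms plus two atoms close a ring, and the product says which end goes where: `C[N:5]1[CH2:4][C:9](C)(C)[CH2:2][C@@H:7]1C#N`. This is a pyrrolidine, a five-membered ring running N5, C4, C9, C2, C7 and back to N5. C7-C2 and C4-C9 form in the same step. C9 ends up as a quaternary carbon with its two methyl groups, and C7 is a stereocentre with the cyano group and one hydrogen. N5 is now a neutral amine nitrogen with three single bonds, and the formal charges of the ylide are gone. The cyano group and the three methyl groups come through unchanged.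

What does this step cost?

No structure was relaxed in a solvent: each number there rests on single points at the gas-phase geometries and is set against the gas phase; energies are electronic, at B3LYP-D3(BJ)/def2-SVP, the barrier counted from the complex of the two partners; 0.5 kcal/mol or less counts as about the same. The calculation gives this step a barrier of 9.1 kcal/mol in the gas phase. With the conductor-like model, acetonitrile raises the barrier by 1.4 kcal/mol; toluene raises it by 0.7 kcal/mol. With SMD, acetonitrile raises the barrier by 1.6 kcal/mol; toluene raises it by 0.8 kcal/mol. Which of the two continuum models is used, the conductor-like one or SMD, moves the barrier by no more than 0.5 kcal/mol for either solvent. Charges are IAO charges. The labelled atoms are C4, N5 and C7 of the ylide with C2 and C9 of the alkene: C7-C2 forms, C4-C9 forms, and C2-C9 drops to a single bond. Signs aside, the labelled atoms bear 0.26 e less charge at the transition state than at the reactant end of the path. In every 100 steps computed alike whose labelled atoms bear over 0.10 e less charge, signs aside, at the transition state, acetonitrile in the conductor-like model lowers the barrier in 31, raises it in 33 and leaves it about the same in 36: this step belongs to the 33 with the higher barrier; in SMD acetonitrile raises this step's barrier.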